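On the aromatic ring of `Clc1ccccc1/[CH:2]=[CH:7]/[O:8][CH2:3][CH:4]=[CH2:5]` a chlorine atom stands next to the ring carbon that carries C2, and C2 is the aryl-bearing end of the double bond between C2 and C7. C7 carries the ether oxygen O8, and O8 in turn carries C3, the methylene end of an allyl unit whose double bond joins C4 and C5. The chain from C2 to C5 holds six atoms, and its two ends are the atoms that must bond. In this Claisen rearrangement C2-C5 forms and O8-C3 breaks. C7-O8 rises to a double bond, C3-C4 rises to a double bond, C2-C7 drops to a single bond and C4-C5 drops to a single bond. The full change is `Clc1ccccc1/[CH:2]=[CH:7]/[O:8][CH2:3][CH:4]=[CH2:5]>>Clc1ccccc1[C@H:2]([CH2:5][CH:4]=[CH2:3])[CH:7]=[O:8]`. In the drawn product C2 carries the aryl group, the aldehyde carbon C7 and C5, the end of the new allyl chain. Both rival paths make and break exactly these bonds and lead to the same drawn product, `C=CC[C@H](C=O)c1ccccc1Cl`. They go by different names: at the transition state the six reacting atoms form a ring, a boat on one path and a chair on the other.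

From the structures the forecaster expected that the chair path would have the lower barrier. The forecaster pictured the two fragments staggered in the chair and eclipsed in the boat. The forecaster reasoned that C7 and C4 would come close across the boat ring and that their hydrogens would press on each other. The forecaster argued that overlap at the breaking and forming bonds would be less favourable in the boat. The forecaster thought that the aryl group on C2 could stay clear of the allyl fragment in the chair. The forecaster reasoned that in the boat the same group would have to eclipse the allyl unit or twist out of conjugation, and that the chlorine would make this slightly worse. The forecaster judged that these penalties would enlarge the gap and guessed a figure for it.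

Energies are given in electronic energy at ωB97M-V/def2-TZVP//B3LYP-D3(BJ)/def2-SVP in the gas phase, unless something else is named, and a barrier is counted from the reactant at its lowest located minimum. The blind forecast that the chair path would have the lower barrier holds: the barrier in electronic energy above the reactant at its lowest located minimum at ωB97M-V/def2-TZVP//B3LYP-D3(BJ)/def2-SVP in the gas phase on the boat path, 36.7 kcal/mol, is higher than that on the chair path, 32.2 kcal/mol. Concerning the size of the separation, the blind forecast of 5.0 kcal/mol for the gap by which the chair path would lie below the other, both barriers taken in electronic energy above the reactant at its lowest located minimum at ωB97M-V/def2-TZVP//B3LYP-D3(BJ)/def2-SVP in the gas phase, came out 0.5 kcal/mol too large, which counts as a hit.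

The two ends of the reaction can be compared next. The reaction energy in electronic energy between the separate, relaxed molecules of the two sides at ωB97M-V/def2-TZVP//B3LYP-D3(BJ)/def2-SVP in the gas phase on the boat path, -16.0 kcal/mol, and that on the chair path, -16.0 kcal/mol, are about the same. Between the two saddle points themselves, the barrier in electronic energy above the reactant at its lowest located minimum at ωB97M-V/def2-TZVP//B3LYP-D3(BJ)/def2-SVP in the gas phase of the chair path lies 4.5 kcal/mol below that of the boat path. For the fork set out above, the chair path is favoured over the boat path, of the paths computed.

What, then, do the two saddle points look like in terms of bonding? The bond orders are of Wiberg's kind, in the IAO basis and the charges are IAO charges, at B3LYP-D3(BJ)/def2-SVP. The transition state is central in both paths. The next question is how the bond being made and the bond being lost stand relative to each other. O8-C3 is further along than C2-C5 at the boat transition state, and O8-C3 is further along than C2-C5 at the chair transition state. How evenly the bond changes proceed at each saddle point is put in one number, the synchronicity. This is where the two paths differ: the synchronicity at the boat transition state, 0.57, is smaller than that at the chair transition state, 0.65. Other quantities at the saddle points can be laid side by side as well. The two paths are about the same in the mean share of their change in bond order that the two forming and breaking bonds have made, the charge on C2, the charge on O8, the charge on C3 and the charge on C5, all at the transition state. One comparison remains for the reader to set beside the barriers given above: the barrier in electronic energy above the reactant at its lowest located minimum at B3LYP-D3(BJ)/def2-SVP in the gas phase on the boat path, 29.7 kcal/mol, is higher than that on the chair path, 26.4 kcal/mol.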